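On seeing `c1ccc([C:4]#[N+:5][S-:2])cc1.c1cncc(C[C:8]#[CH:7])c1>>c1ccc(-[c:4]2[n:5][s:2][c:8](Cc3cccnc3)[cH:7]2)cc1`, the forecaster thought of a short-lived dipole of high energy meeting a plain alkyne. As drawn, from left to right, this step is a 1,3-dipolar cycloaddition of a nitrile sulfide to an alkyne. Partner A is `[S-:2][N+:5]#[C:4]c1ccccc1`, which bears S2, C4 and N5, and partner B is `[CH:7]#[C:8]Cc1cccnc1`, which bears C7 and C8. In partner A the chain runs from the phenyl-bearing C4 through N5 to S2, with a formal positive charge on N5 and a formal negative charge on S2. In partner B the hydrogen-bearing C7 is the end of the triple bond, and C8 is joined to a methylene group that links it to the pyridine ring. Two bonds form, C4-C7 and S2-C8, and they join the ends of the chain in partner A to the two alkyne carbons. The product holds a new five-membered ring in which nitrogen and sulfur are neighbours, with the phenyl group on the ring carbon next to nitrogen and the pyridylmethyl group on the ring carbon next to sulfur.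

The forecaster reasoned that a dipole this reactive should face a barrier below those of more stabilized dipoles. The forecaster judged the alkyne to be unactivated because the saturated carbon should keep the pyridine ring out of conjugation with the triple bond. The phenyl group on C4 was thought to conjugate with the dipole and to lower its energy slightly, and that should raise the barrier a little. For the geometry, the forecaster expected C4-C7 to be the shorter of the forming contacts at the saddle point because it would join carbon to carbon. It reasoned that large, soft sulfur with its long bonding radius should hold S2-C8 at the greater distance. The forecaster argued that closing a ring from so reactive a dipole should release much energy, and that this should place the transition state early with both forming bonds still long.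

Unless the sentence names something else, read every energy as electronic energy at ωB97M-V/def2-TZVP on geometries from B3LYP-D3(BJ)/def2-SVP in the gas phase and every barrier as measured from the complex of the two partners. The path runs in one stage. The overall change comes to a reaction energy of -76.0 kcal/mol in electronic energy between the minima at the two ends of the path at ωB97M-V/def2-TZVP//B3LYP-D3(BJ)/def2-SVP in the gas phase. How high is the saddle point on the way there? Level after level on the same structures (the saddle point and the minima on both sides, from B3LYP-D3(BJ)/def2-SVP), the barrier in electronic energy above the complex of the two partners in the gas phase reads 19.4 kcal/mol at B3LYP-D3(BJ)/def2-SVP, 23.2 kcal/mol at M06-2X/6-311+G(d,p), 21.8 kcal/mol at M06-2X/6-31G(d), 17.8 kcal/mol at PBE0-D3(BJ)/def2-TZVP and 21.7 kcal/mol at ωB97M-V/def2-TZVP. The blind forecast of 12.0 kcal/mol for the barrier in electronic energy above the complex of the two partners at ωB97M-V/def2-TZVP//B3LYP-D3(BJ)/def2-SVP in the gas phase turned out 9.7 kcal/mol too low.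

How is the cost shared between the partners? The electronic distortion energy of partner B at B3LYP-D3(BJ)/def2-SVP in the gas phase, 7.8 kcal/mol, is smaller than that of partner A, 13.1 kcal/mol. Against these distortions stands an electronic interaction energy of -13.6 kcal/mol between the two distorted partners at the transition state at B3LYP-D3(BJ)/def2-SVP in the gas phase. A continuum medium enters next: the barrier, counted from the separated molecules, rises by 1.2 kcal/mol on the way from the gas phase into a conductor-like polarizable continuum model of toluene, at B3LYP-D3(BJ)/def2-SVP, in electronic energy, and the barrier, counted from the separated molecules, rises by 2.3 kcal/mol on the way from the gas phase into a conductor-like polarizable continuum model of acetonitrile, at B3LYP-D3(BJ)/def2-SVP, in electronic energy.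

The geometry of the saddle point comes next, and with it the electronic description, for which bond orders are Wiberg bond orders in the IAO basis and charges are IAO charges, at B3LYP-D3(BJ)/def2-SVP. The optimised structure has C4-C7 at 2.27 Å at the transition state. The forecast of 2.25 Å for C4-C7 turned out 0.02 Å too short, which counts as a hit. On the sulfur side the structure shows S2-C8 at 2.80 Å. The forecast of 2.50 Å for S2-C8 turned out 0.30 Å too short. The product end holds C4-C7 at 1.44 Å at the product end of the path and S2-C8 at 1.74 Å.

How far have the bonds come? The forming pair stands at C4-C7 with a bond order of 0.24 at the transition state and S2-C8 with a bond order of 0.20. Within the partners the calculation has C4-N5 with a bond order of 2.15 and C7-C8 with a bond order of 2.62. The charge on sulfur moves from -0.12 e on S2 at the reactant end of the path to 0.01 e on S2 at the transition state. C4-C7 has made 20% of its change in bond order, and S2-C8 has made 17% of its change in bond order. On average the two forming bonds stand at 19% of their change in bond order, with a synchronicity of 0.92 at the transition state. The blind forecast that the transition state would be early holds: the transition state is early.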